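The ring in which the bonds change holds five atoms, and the reaction as drawn, `[CH:7]#[N+:6][NH-:5].CCC[C:1](C)=[CH2:9]>>CCC[C@:1]1(C)[CH:7]=[N:6][NH:5][CH2:9]1`, shows which they are: C7, N6 and N5 come from `C#[N+][NH-]`, C1 and C9 from `C=C(C)CCC`. The step drawn here, read from left to right, is a 1,3-dipolar cycloaddition of a nitrile imine to an alkene.

The three-atom partner is a short chain. C7 carries one hydrogen and a triple bond to N6. N6 bears the formal positive charge, and N5, which carries one hydrogen, bears the formal negative charge. The other partner has a double bond between C1 and C9. C9 is a methylene end, and C1 carries a methyl group and a propyl group. The drawing asks for two new bonds, C7-C1 and N5-C9, and these two close the ring. No bond breaks in the drawing. Each end of the three-atom chain is thus tied to one end of the alkene: C7 goes to the substituted carbon C1, and N5 goes to the methylene end C9.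

The drawn product `CCC[C@:1]1(C)[CH:7]=[N:6][NH:5][CH2:9]1` is a five-membered ring. In it, C7 and N6 are joined by a double bond, and C1-C9 drops to a single bond. C1 now has four carbon neighbours and is a stereocentre, drawn with one configuration.

Throughout, energies are given in electronic energy at B3LYP-D3(BJ)/def2-SVP in the gas phase and a barrier is counted from the complex of the two partners, unless something else is named. Likewise, the charges are IAO charges and the bond orders are of Wiberg's kind, in the IAO basis.

Following the path from the reactant end, where does the transition state lie? The transition state is reached at 33% of the stretch of the path in which the bonds change. How high does it stand? In the calculation, the step has a barrier that comes to 13.8 kcal/mol in electronic energy above the complex of the two partners at B3LYP-D3(BJ)/def2-SVP in the gas phase. The companion figure is a barrier that comes to 15.7 kcal/mol in electronic energy above the complex of the two partners at ωB97M-V/def2-TZVP//B3LYP-D3(BJ)/def2-SVP in the gas phase. How far have the two forming bonds come at the transition state? The two forming bonds have made 25% of their change in bond order at the transition state, on average: by that measure (under 40% early, over 60% late) it is early; where it lies on the way, in per cent of the stretch, is another measure. Along the path the bonds change in one stage.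

The atoms to look at are C7 and C1, and N5 and C9. 33% into the stretch of the path in which the bonds change, the electronic energy at B3LYP-D3(BJ)/def2-SVP in the gas phase stands at 13.8 kcal/mol above the complex of the two partners; C7-C1 is 2.29 Å long (bond order 0.26), N5-C9 is 2.41 Å long (0.24).

Beyond the transition state, the same atoms, C7, C1, N5 and C9, are the ones to read. 74% into the stretch of the path in which the bonds change, the electronic energy at B3LYP-D3(BJ)/def2-SVP in the gas phase stands at 11.4 kcal/mol below the complex of the two partners; C7-C1 is 1.79 Å long (bond order 0.81), N5-C9 is 2.01 Å long (0.74).

From the point at 74% of that stretch the energy has 42.6 kcal/mol yet to fall to the minimum at the product end of the path. The calculation gives a reaction energy that comes to -54.0 kcal/mol in electronic energy between the minima at the two ends of the path at B3LYP-D3(BJ)/def2-SVP in the gas phase.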